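The forecaster could see the structures, the bonds that change, the level and the medium, and it could see no number of the calculation. The reaction as drawn is `C/[N:9]=[CH:1]/[C:3](C1CCC1)=[C:6](/C)[CH3:8]>>C[NH:9]/[CH:1]=[C:3](/C1CCC1)[C:6](C)=[CH2:8]`. In the reactant N9 is doubly bonded to C1, C1 is joined to C3, and C3 is doubly bonded to C6. C6 carries the methyl carbon C8, which bears H8, and a further methyl group, while C3 also bears a cyclobutyl ring. N9 carries a methyl group of its own. The step drawn here, read from left to right, is a [1,5] sigmatropic shift of hydrogen from a methyl group, cis to the imine carbon and facing the lone pair of nitrogen, to the nitrogen of a 1-azadiene, giving a dienamine. H8-C8 breaks and H8-N9 forms. C8-C6 and C3-C1 rise to double bonds, while C6-C3 and C1-N9 drop to single bonds.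

The forecaster pictured a concerted pericyclic transfer with the pi system rearranging during the passage of the hydrogen. It reasoned that the cyclic geometry and the simultaneous rearrangement would set the cost of the step. The forecaster judged that the alkyl groups on the chain would keep C8 and N9 close to one another, and that this would remove part of the penalty for reaching the cyclic geometry. It thought nitrogen a somewhat better hydrogen acceptor than carbon. It also reasoned that conjugation in the dienamine would partly repay the lost carbon-nitrogen double bond. The barrier should therefore sit below that of a purely carbon chain. The hydrogen was expected to stand roughly midway between C8 and N9 at the transition state. The forecaster reasoned that the forming bond would be the shorter one because bonds from nitrogen to hydrogen were intrinsically shorter. The forecaster concluded that the pi system would be half reorganised and that the transition state would be central.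

What follows is electronic energy at ωB97X-D/def2-TZVP on geometries from B3LYP-D3(BJ)/def2-SVP in the gas phase, with each barrier counted from the minimum at the reactant end of the path, wherever nothing else is named. The medium comes up for a start. The barrier, counted from the reactant at its lowest located minimum, moves by 0.2 kcal/mol on the way from the gas phase into the SMD (solvation model based on density) continuum model of acetonitrile, at B3LYP-D3(BJ)/def2-SVP, in electronic energy: the two values count as about the same. The second continuum medium reads alike in form. The barrier, counted from the reactant at its lowest located minimum, moves by 0.1 kcal/mol on the way from the gas phase into the SMD (solvation model based on density) continuum model of toluene, at B3LYP-D3(BJ)/def2-SVP, in electronic energy: the two values count as about the same. The functional and basis set come next. One set of structures, the saddle point and the minima on both sides as optimised at B3LYP-D3(BJ)/def2-SVP, gives a barrier in electronic energy above the minimum at the reactant end of the path in the gas phase of 23.8 kcal/mol at B3LYP-D3(BJ)/def2-SVP, 27.8 kcal/mol at B3LYP/6-31G(d), 26.6 kcal/mol at M06-2X/6-311+G(d,p), 28.9 kcal/mol at M06-2X/6-31G(d) and 26.7 kcal/mol at ωB97X-D/def2-TZVP. The blind forecast of 33.0 kcal/mol for the barrier in electronic energy above the minimum at the reactant end of the path at ωB97X-D/def2-TZVP//B3LYP-D3(BJ)/def2-SVP in the gas phase lies 6.3 kcal/mol over the calculated value. The overall balance of the step is a reaction energy of 1.0 kcal/mol at ωB97X-D/def2-TZVP//B3LYP-D3(BJ)/def2-SVP in the gas phase, in electronic energy, between the minima at the two ends of the path.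

The geometry of the crossing comes next. The transition state carries a single imaginary frequency of 1765i cm-1. On the carbon side, the optimised structures have H8-C8 measuring 1.10 Å at the reactant end of the path and H8-C8 measuring 1.40 Å at the transition state. The forecast of 1.42 Å for H8-C8 is 0.02 Å longer than the calculated value and counts as a hit. On the nitrogen side, the path has H8-N9 measuring 1.02 Å at the product end of the path and H8-N9 measuring 1.31 Å at the transition state. The forecast of 1.31 Å for H8-N9 is exactly the calculated value and counts as a hit.

The electrons are the remaining question. By bond order is meant the Wiberg bond order in the IAO basis, by charge the IAO charge, at B3LYP-D3(BJ)/def2-SVP. The migrating atom pairs H8 with a charge of 0.15 e at the reactant end of the path with H8 with a charge of 0.21 e at the transition state. The carbon it leaves pairs C8 with a charge of -0.39 e at the reactant end of the path with C8 with a charge of -0.46 e at the transition state. The nitrogen it reaches pairs N9 with a charge of -0.28 e at the reactant end of the path with N9 with a charge of -0.27 e at the transition state. Around the hydrogen, the calculation gives an H8-N9 bond order of 0.45 and an H8-C8 bond order of 0.44. The chain has a C8-C6 bond order of 1.33 and a C3-C1 bond order of 1.32. Its remaining two bonds show a C6-C3 bond order of 1.41 and a C1-N9 bond order of 1.53. Along the path the bonds change in one stage. H8-N9 makes up 52% of the stretching of the two forming and breaking bonds in the imaginary mode, and H8-C8 makes up 48% of the stretching of the two forming and breaking bonds in the imaginary mode. In terms of progress, H8-N9 has covered 50% of the way to its product bond order at the transition state, and H8-C8 has covered 54% of the way to its product bond order. H8-C8 and H8-N9 are about equally far along at the transition state. On average the two forming and breaking bonds stand at 52% of their change in bond order at the transition state. As for the look of the crossing point, the blind forecast that the transition state would be central holds: the saddle point is central.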